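Both reactants are formate esters of a secondary alcohol: `[CH3:8][C@@H:6]([O:1][CH:5]=[O:4])c1ccccc1F` carries a 2-fluorophenyl group and `[CH3:8][C@@H:6]([O:1][CH:5]=[O:4])c1ccncc1` a 4-pyridyl group. In each, the carbon C6 bears one hydrogen, the methyl carbon C8, the ring and the ester oxygen O1, while the formyl carbon C5 joins O1 to the doubly bonded O4. The step as drawn for the first member is `Fc1ccccc1[C@@H:6]([CH3:8])[O:1][CH:5]=[O:4]>>Fc1ccccc1[CH:6]=[CH2:8].[O:1]=[CH:5][OH:4]`. H8-C8 breaks, H8-O4 forms and C6-O1 breaks. C8-C6 rises to a double bond, O1-C5 rises to a double bond and C5-O4 drops to a single bond. The products are a vinyl-substituted ring and formic acid. In the transition state, the reacting atoms form a ring of six atoms. The one change between the two reactions is the ring on C6, so the varied group stands directly on an atom that loses a bond. The fluorine stands ortho to the ring carbon joined to C6, and the ring nitrogen of the other member stands para to that carbon. By bond order is meant the Wiberg bond order in the IAO basis, by charge the IAO charge, at B3LYP-D3(BJ)/def2-SVP.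

From the structures one would expect the C6-O1 bond to break ahead of the proton transfer, and that should leave partial positive charge on C6. The forecaster reasoned that the ring on C6 would therefore decide the barrier. The forecaster judged the para ring nitrogen of the 4-pyridyl member to be a strongly withdrawing arrangement for such charge. The forecaster argued that the fluorine of the 2-fluorophenyl member would withdraw only mildly, since its lone pairs would return some density. The forecaster expected the 2-fluorophenyl member to have the lower barrier. It reasoned that the effect would be damped, and it put a figure on the gap between the two barriers.

Unless something else is named, an energy here is an electronic energy at ωB97M-V/def2-TZVP on geometries from B3LYP-D3(BJ)/def2-SVP in the gas phase, and a barrier is counted from the reactant at its lowest located minimum. Concerning the order of the two members, the blind forecast that the 2-fluorophenyl member would have the lower barrier holds: the barrier in electronic energy above the reactant at its lowest located minimum at ωB97M-V/def2-TZVP//B3LYP-D3(BJ)/def2-SVP in the gas phase for the 4-pyridyl member, 50.9 kcal/mol, is higher than that for the 2-fluorophenyl member, 49.6 kcal/mol. The blind forecast of 1.5 kcal/mol for the gap by which the 2-fluorophenyl member would lie below the other, both barriers taken in electronic energy above the reactant at its lowest located minimum at ωB97M-V/def2-TZVP//B3LYP-D3(BJ)/def2-SVP in the gas phase, came out 0.2 kcal/mol too large, which counts as a hit. In the calculation, the barrier in electronic energy above the reactant at its lowest located minimum at ωB97M-V/def2-TZVP//B3LYP-D3(BJ)/def2-SVP in the gas phase of the 4-pyridyl member lies 1.3 kcal/mol above that of the 2-fluorophenyl member. The barrier in electronic energy above the reactant at its lowest located minimum at B3LYP-D3(BJ)/def2-SVP in the gas phase for the 2-fluorophenyl member, 43.5 kcal/mol, is lower than that for the 4-pyridyl member, 44.9 kcal/mol.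

Now the two transition states. The carbon that carries the changed group is C6, and the bond to ask about is C6-O1. C6-O1 at the transition state of the 2-fluorophenyl member, 2.19 Å, is longer than that bond at the transition state of the 4-pyridyl member, 2.12 Å. For the bond that forms at O4, the calculation has H8-O4 measuring 1.40 Å at the transition state of the 2-fluorophenyl member and H8-O4 measuring 1.37 Å at the transition state of the 4-pyridyl member. The two members are about the same in the H8-C8 distance, the charge on H8, the charge on C8, the charge on C6, the charge on O1 and the charge on O4, all at the transition state. Within each member, the bonds stand as follows. At the transition state of the 2-fluorophenyl member, H8-O4 is less advanced than C6-O1, and at the transition state of the 2-fluorophenyl member, C6-O1 is further along than H8-C8. C6-O1 is further along than H8-O4 at the transition state of the 4-pyridyl member, and C6-O1 is further along than H8-C8 at the transition state of the 4-pyridyl member. The transition state is central in both members. Turning to where the step ends, the reaction energy in electronic energy between the separate, relaxed molecules of the two sides at ωB97M-V/def2-TZVP//B3LYP-D3(BJ)/def2-SVP in the gas phase for the 2-fluorophenyl member, 18.3 kcal/mol, and that for the 4-pyridyl member, 17.9 kcal/mol, are about the same.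

How does the barrier go with the C6-O1 distance at the transition state in this pair?

In this pair the lower barrier in electronic energy above the reactant at its lowest located minimum at ωB97M-V/def2-TZVP//B3LYP-D3(BJ)/def2-SVP in the gas phase goes with the longer C6-O1 distance at the transition state.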